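`C[Si](C)(C)[C@H:3]1[C:7](=O)[CH:6]=[C:5]1C(F)(F)F`

Study notes, silyl four-ring.

Start from the drawing. C3 carries the trimethylsilyl group and one hydrogen, and it is bonded to C7 and to C5. C7 is the carbonyl carbon. C5, next to C3, carries the trifluoromethyl group and is drawn double to C6, which carries one hydrogen. So the ring has four atoms: C3, C7, C6, C5. The silyl group therefore sits directly on one end of the bond that breaks, and the trifluoromethyl group sits one atom away from that end.

The step as drawn: `C[Si](C)(C)[C@H:3]1[C:7](=O)[CH:6]=[C:5]1C(F)(F)F>>C[Si](C)(C)/[CH:3]=[C:5](/C(F)(F)F)[CH:6]=[C:7]=O`.

As drawn, from left to right, this step is an electrocyclic ring opening of a cyclobutenone to a vinylketene.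

One bond breaks: C7-C3. C5-C3 rises to a double bond. C6-C5 drops to a single bond. C7-C6 rises to a double bond, which leaves C7 with double bonds to C6 and to its oxygen. In the open chain C3 still holds the trimethylsilyl group and its hydrogen, C5 still holds the trifluoromethyl group, and C6 its hydrogen.

Two things are open for me: where the transition state lies, and how high it stands. For the numbers, unless something else is named, an energy here is an electronic energy at B3LYP-D3(BJ)/def2-SVP in the gas phase, and a barrier is counted from the minimum at the reactant end of the path. For the bonds, by bond order is meant the Wiberg bond order in the IAO basis, by charge the IAO charge.

The bond to watch is C7-C3: once 24% of the stretch of the path in which the bonds change lies behind, the electronic energy at B3LYP-D3(BJ)/def2-SVP in the gas phase has come to 14.8 kcal/mol above the minimum at the reactant end of the path; C7-C3 measures 1.85 Å (bond order 0.72).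

Where on the stretch does the change in C7-C3 reach its midpoint? C7-C3 is half changed at 48% of the stretch of the path in which the bonds change.

Where does the transition state lie? 54% of that stretch lies before the transition state.

How far has the bond change come there? Judged by how far the bond change has come at the transition state, 59% (under 40% early, over 60% late), the transition state is central; the per cent of the stretch says where it lies on the way, which is another measure.

How high does the energy stand there? The calculation gives a 22.8 kcal/mol barrier above the minimum at the reactant end of the path, in electronic energy at B3LYP-D3(BJ)/def2-SVP in the gas phase. Beside it stands a 24.9 kcal/mol barrier above the minimum at the reactant end of the path, in electronic energy at ωB97M-V/def2-TZVP//B3LYP-D3(BJ)/def2-SVP in the gas phase.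

Along the path the bonds change in one stage.

Then C7-C3 once more: once 95% of the stretch of the path in which the bonds change lies behind, the electronic energy at B3LYP-D3(BJ)/def2-SVP in the gas phase has come to 13.0 kcal/mol above the minimum at the reactant end of the path; C7-C3 measures 2.55 Å (bond order 0.11).

At 95% of that stretch the path is not yet at its end: the energy there lies 15.9 kcal/mol above the minimum at the product end of the path. The step comes out with a -2.9 kcal/mol reaction energy between the minima at the two ends of the path, in electronic energy at B3LYP-D3(BJ)/def2-SVP in the gas phase.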